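`C=C[N:2]=[N+:3]=[N-:5].CC(=O)O[CH:1]=[C:8](C)C`

Which bonds change in the step drawn below, and how high is its barrier? The structures carry a vinyl group on N2 of the azide, a hydrogen and an acetoxy group on C1 of the alkene, and two methyl groups on C8: `C=C[N:2]=[N+:3]=[N-:5].CC(=O)O[CH:1]=[C:8](C)C>>C=C[N:2]1[N:3]=[N:5][C@H:1](OC(C)=O)[C:8]1(C)C`. The azide chain runs N2, N3, N5, with double bonds drawn from N2 to N3 and from N3 to N5, a formal positive charge on N3 and a formal negative charge on N5. Its two ends are therefore different: N2 bears the vinyl group, and N5 bears no substituent. The alkene is unsymmetrical as well: C1 bears the oxygen of the acetoxy group and one hydrogen, and C8 bears two methyl groups and no hydrogen. The product as drawn settles which end meets which: N2 is bonded to C8, and N5 is bonded to C1. N2-C8 and N5-C1 are the two new bonds, and both belong to the same step. Each end of the azide chain thus gains a bond to carbon. In the product, N2 carries three single bonds, to the vinyl carbon, to N3 and to C8, and the formal charges of the chain are gone. N3-N5 is drawn as a double bond in the reactant and in the product. The atoms N2, N3, N5, C1 and C8 make up a five-membered ring in the product, with the two methyl groups on C8 next to the vinyl-bearing N2. C1 carries four different groups there, namely hydrogen, the acetoxy oxygen, N5 and C8, and it is the stereocentre marked in the drawing. The vinyl double bond and the ester group stand as drawn on both sides of the arrow. At the transition state the reacting atoms form a ring of five atoms. The remaining question is the height of this barrier.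

Each number in a solvent rests on single points at the gas-phase geometries, in electronic energy at B3LYP-D3(BJ)/def2-SVP, and is set against the gas phase; the barrier is counted from the complex of the two partners; up to 0.5 kcal/mol counts as about the same. In the calculation, the addition across C1 and C8 carries a barrier of 21.8 kcal/mol in the gas phase. For acetonitrile, the conductor-like model lowers the barrier by 0.7 kcal/mol; SMD lowers it by 1.2 kcal/mol. For toluene, the conductor-like model lowers the barrier by 0.3 kcal/mol; SMD lowers it by 0.8 kcal/mol: the first counts as about the same as in the gas phase. Between the two solvents in the conductor-like model the barrier differs by 0.4 kcal/mol, which counts as about the same. Charges are IAO charges. The labelled atoms are N2, N3 and N5 of the azide chain and C1 and C8 of the alkene; N2-C8 and N5-C1 form, and N2-N3 and C8-C1 each drop to a single bond. The labelled atoms bear 0.12 e less charge, whatever its sign, at the transition state than at the reactant end of the path. Of every 100 steps computed alike whose labelled atoms bear over 0.10 e less charge, signs aside, at the transition state, acetonitrile in the conductor-like model lowers the barrier in 31, leaves it about the same in 35 and raises it in 34: this step is one of the 31 with the lower barrier; in SMD acetonitrile lowers this step's barrier.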